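`C[C:3](=[CH2:8])[C:7](F)=[CH2:2].C[CH:1]=[O:9]>>C[C:3]1=[C:7](F)[CH2:2][O:9][C@H:1](C)[CH2:8]1`

`C[C:3](=[CH2:8])[C:7](F)=[CH2:2].COC[CH:1]=[O:9]>>COC[C@@H:1]1[CH2:8][C:3](C)=[C:7](F)[CH2:2][O:9]1`

The two reactions drawn here belong to one class: read from left to right, each is a hetero-Diels-Alder reaction of a diene with a heterodienophile.

In the methyl member and the methoxymethyl member alike, the diene is the same molecule: a chain of four carbons with double bonds between C8 and C3 and between C7 and C2, joined through the C3-C7 bond. C3 carries a methyl group and C7 a fluorine atom. The partner in each reaction is an aldehyde, whose carbonyl carbon C1 has a double bond to O9 and carries one hydrogen. Two bonds form, C8-C1 and C2-O9. C8-C3, C7-C2 and C1-O9 each drop to a single bond, and C3-C7 rises to a double bond; the drawing shows no bond that breaks outright. The one group that is changed stands on C1, an atom that takes on a new bond: it is a methyl group in the methyl member and a methoxymethyl group in the methoxymethyl member, where a methylene carbon bonded to C1 carries the methoxy oxygen. Each product is a six-membered ring of C1, C8, C3, C7, C2 and O9, with a double bond between C3 and C7, the methyl group on C3 and fluorine on C7. In each product C1 is a stereocentre, bearing the changed group and a hydrogen.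

The barriers are given in electronic energy, in the gas phase; which barrier is the lower is said only for gaps over 1.0 kcal/mol; for either member a barrier is the height above the separated molecules; the geometries come from B3LYP-D3(BJ)/def2-SVP for both levels. Each member's transition state is the exo one; the endo paths are not compared here.

At B3LYP-D3(BJ)/def2-SVP the barrier is 24.2 kcal/mol for the methyl member and 20.6 kcal/mol for the methoxymethyl member: the two lie 3.6 kcal/mol apart, and the methoxymethyl member has the lower barrier.

The barriers at B3LYP-D3(BJ)/def2-TZVP are 27.5 kcal/mol for the methyl member and 24.0 kcal/mol for the methoxymethyl member: the methoxymethyl member has the lower barrier, by 3.5 kcal/mol.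

Going from B3LYP-D3(BJ)/def2-SVP to B3LYP-D3(BJ)/def2-TZVP, the barrier of the methyl member moves by +3.3 kcal/mol, that of the methoxymethyl member by +3.4 kcal/mol; the gap between the two, counted as the methoxymethyl member's barrier less the methyl member's, changes from -3.6 kcal/mol to -3.5 kcal/mol, by 0.1 kcal/mol.

For the 509 pairs counted in this class, which 516 reactions make up, the same change of level moves a barrier by 3.8 kcal/mol in the median and a pair's gap by 0.3 kcal/mol, sizes without sign; eight of ten gaps move by 0.9 kcal/mol or less; counted over the 357 pairs whose gap is called at B3LYP-D3(BJ)/def2-SVP: the same order at B3LYP-D3(BJ)/def2-TZVP in 334, the other order in 1, too close to call in 22; the count takes in this pair too.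

With a further pair of the class in view, the gap at B3LYP-D3(BJ)/def2-TZVP is estimated as the gap at B3LYP-D3(BJ)/def2-SVP, plus or minus 0.9 kcal/mol in eight cases of ten; a single barrier is another matter: its median move, 3.8 kcal/mol, is at least twice the gap's, 0.3 kcal/mol; how true either level is lies outside these numbers.

For this pair the gap's move is 0.1 kcal/mol: within the 0.9 kcal/mol that covers eight cases of ten; and the order stands: the lower barrier is the methoxymethyl member's at B3LYP-D3(BJ)/def2-SVP and at B3LYP-D3(BJ)/def2-TZVP.

How often such an estimate holds was counted on some computed cases of the class; for further cases it may hold less often.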